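I start from the drawing: `c1ccc([N+:5](=[CH2:8])[O-:9])cc1.C/[CH:2]=[CH:7]/[N+](=O)[O-]>>C[C@H:2]1[O:9][N:5](c2ccccc2)[CH2:8][C@@H:7]1[N+](=O)[O-]`. Two bonds have to be made, C8-C7 and O9-C2, and no bond is drawn as broken outright. C8-N5 drops to a single bond. C7-C2 drops to a single bond. The step drawn here, read from left to right, is a 1,3-dipolar cycloaddition of a nitrone to an alkene.

Now I read the two partners atom by atom. On the left, N5 carries three groups: the phenyl ring, O9 and C8. N5 has the formal plus charge and O9 has the formal minus charge. C8 is a methylene end, double-bonded to N5. In the second partner, C2 and C7 share the double bond, drawn trans. C2 carries the methyl group. C7 carries the nitro group.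

I commit to the connections now. C8 joins the carbon with the nitro group, and O9 joins the carbon with the methyl group. On the right, O9 is bonded to N5 and C2. C8 is bonded to N5 and C7, and it still has its two hydrogens. N5 and O9 carry no formal charge there. The nitro group and the phenyl ring are drawn alike on both sides. The product holds a ring of five atoms. I walk round it: O9, C2, C7, C8, N5, and back to O9. C2 and C7 are drawn as stereocentres.

That settles the drawing. It tells me connections and charges, and it gives me no heights. The open questions lie on the path, and I take them one at a time. I need my conventions in hand. Here the level is B3LYP-D3(BJ)/def2-SVP in the gas phase, energies are told in electronic energy and a barrier is measured from the complex of the two partners, save where something else is named. Charges are IAO charges and bond orders are Wiberg bond orders in the IAO basis.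

I watch two pairs of atoms: C8 and C7, O9 and C2. In the calculation, 2% of the way along the stretch of the path in which the bonds change, the electronic energy at B3LYP-D3(BJ)/def2-SVP in the gas phase lies 2.2 kcal/mol above the complex of the two partners; C8-C7 measures 2.75 Å (bond order 0.06), O9-C2 measures 2.42 Å (0.10).

Where does the transition state lie? 46% of the stretch of the path in which the bonds change lies before the transition state. How high does it stand? The calculation gives a barrier of 7.6 kcal/mol above the complex of the two partners, in electronic energy at B3LYP-D3(BJ)/def2-SVP in the gas phase. Beside it stands a barrier of 10.7 kcal/mol above the complex of the two partners, in electronic energy at ωB97M-V/def2-TZVP//B3LYP-D3(BJ)/def2-SVP in the gas phase. Is it early or late? Early or late is judged here by the bond orders: on average the two forming bonds have come 35% of their way at the transition state (early under 40%, late over 60%), which makes it early; the place on the way, in per cent of the stretch, is a second measure. The path runs in one stage.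

I stay with C8-C7 and O9-C2. Next, 50% of the way along the stretch of the path in which the bonds change, the electronic energy at B3LYP-D3(BJ)/def2-SVP in the gas phase lies 7.5 kcal/mol above the complex of the two partners; C8-C7 measures 2.20 Å (bond order 0.37), O9-C2 measures 1.97 Å (0.43). At 50% of that stretch the path is not yet at its end: the energy there lies 34.0 kcal/mol above the minimum at the product end of the path. The computed step has a -26.5 kcal/mol reaction energy between the minima at the two ends of the path, in electronic energy at B3LYP-D3(BJ)/def2-SVP in the gas phase.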